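In `NC1[CH:6]=[CH:2][NH:3][C:7](=O)N1` the carbonyl oxygen sits on C7, one hydrogen each sits on N3, C2 and C6, and an amino group stands on the saturated ring carbon next to C6. The ring has six atoms: C7, N3, C2, C6, the amino-bearing carbon and a second ring nitrogen, which carries a hydrogen and links that carbon back to C7. C7 therefore stands between two nitrogens as the carbonyl carbon of a cyclic urea, and N3 is attached to C2, one end of the ring's carbon-carbon double bond C2-C6. The reaction as drawn is `NC1N[C:7](=O)[NH:3][CH:2]=[CH:6]1>>[H]/[N:3]=[CH:2]/[CH:6]1C(N)N[C:7]1=O`. A class means here the same pattern of bonds that form, break or change their order, between the same elements; its members are steps of two public data sets, computed anew. Both sides have the same atoms, so the step is a rearrangement within one molecule, and C6 lies two bonds from N3 through C2. The bond N3-C7 breaks, and this opens the six-membered ring. The new bond C7-C6 forms, and this closes a smaller ring. N3-C2 rises to a double bond and C2-C6 drops to a single bond. At the saddle point C7, N3, C2 and C6 form a ring of four atoms. No hydrogen passes from one atom to another in this step, and the amino group, its carbon and the second ring nitrogen keep all their bonds. The product `[H]/[N:3]=[CH:2]/[CH:6]1[C:7](=O)NC1N` is a four-membered lactam: its ring holds C7, C6, the amino-bearing carbon and the second nitrogen, and C6 now carries an open imine chain made up of C2 and N3. Electronic energies in the gas phase, barriers from the minimum at the reactant end of the path; both levels on geometries from B3LYP-D3(BJ)/def2-SVP. Between M06-2X/def2-TZVP and ωB97M-V/def2-TZVP this step's barrier moves by -2.2 kcal/mol: from 83.9 kcal/mol to 81.7 kcal/mol. In its class, 196 steps computed alike, the same change comes to -1.6 kcal/mol in the median and to between -2.2 kcal/mol and 0.0 kcal/mol in eight of ten: this step lies at the lower edge of that span. A next step of this class computed alike: its barrier at M06-2X/def2-TZVP plus the class's median, give or take 1.6 kcal/mol, is what to expect at ωB97M-V/def2-TZVP: it held in eight of ten or more of these steps. On this step itself 83.9 kcal/mol with the median added gives 82.3 kcal/mol, 0.6 kcal/mol from the 81.7 kcal/mol at ωB97M-V/def2-TZVP: within that allowance; without the median added the miss is 2.2 kcal/mol; this step is one of the 196 steps counted.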